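`Br[C:6]1=[C:5](c2ccccc2)[O:10][C:4](=[O:2])[C:7]1=[O:9]`

Start with the drawn ring, which has five members. C4 is a carbonyl carbon holding O2, and it sits between the ring oxygen O10 and C7, a second carbonyl carbon holding O9. C5, on the other side of O10, bears the phenyl group. C6 bears the bromine, sits between C5 and C7, and has a double bond to C5.

The step as drawn: `Br[C:6]1=[C:5](c2ccccc2)[O:10][C:4](=[O:2])[C:7]1=[O:9]>>[O+:2]#[C-:4].Br[C:6]([C:5](c1ccccc1)=[O:10])=[C:7]=[O:9]`. The step drawn here, read from left to right, is a loss of carbon monoxide from a furan-2,3-dione to an alpha-oxoketene.

Two bonds break, O10-C4 and C4-C7, and C4 leaves with O2 as C4-O2 rises to a triple bond. O10-C5 rises to a double bond. C7-C6 rises to a double bond as well, and C6-C5 drops to a single bond. The bromine stays on C6 and the phenyl group on C5.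

How high is the saddle point between these two ends? How far does that height move with the kind of energy, with the level, with the medium?

What follows is electronic energy at ωB97M-V/def2-TZVP on geometries from B3LYP-D3(BJ)/def2-SVP in the gas phase wherever nothing else is named, with each barrier counted from the reactant at its lowest located minimum. On that footing the step has a barrier in electronic energy above the reactant at its lowest located minimum at ωB97M-V/def2-TZVP//B3LYP-D3(BJ)/def2-SVP in the gas phase that comes to 32.4 kcal/mol.

Now the kinds of energy, one at a time. With zero-point energy included, the step shows a barrier in electronic energy with zero-point energy above the reactant at its lowest located minimum at ωB97M-V/def2-TZVP//B3LYP-D3(BJ)/def2-SVP in the gas phase that comes to 29.4 kcal/mol. As enthalpy, it shows a barrier in enthalpy above the reactant at its lowest located minimum at ωB97M-V/def2-TZVP//B3LYP-D3(BJ)/def2-SVP in the gas phase that comes to 30.1 kcal/mol.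

Next comes the quantity that transition state theory turns into a rate constant: the difference between the saddle point and the reactant at a given temperature and pressure.

Here the step has a barrier in free energy (harmonic, 1 atm) above the reactant at its lowest located minimum at ωB97M-V/def2-TZVP//B3LYP-D3(BJ)/def2-SVP in the gas phase that comes to 28.4 kcal/mol. The treatment of the low modes comes next, and it brings a barrier in free energy (low modes after Grimme, 1 atm) above the reactant at its lowest located minimum at ωB97M-V/def2-TZVP//B3LYP-D3(BJ)/def2-SVP in the gas phase that comes to 28.7 kcal/mol. Then the standard state: the harmonic treatment shows a barrier in free energy (harmonic, 1 M) above the reactant at its lowest located minimum at ωB97M-V/def2-TZVP//B3LYP-D3(BJ)/def2-SVP in the gas phase that comes to 28.4 kcal/mol. The Grimme treatment shows a barrier in free energy (low modes after Grimme, 1 M) above the reactant at its lowest located minimum at ωB97M-V/def2-TZVP//B3LYP-D3(BJ)/def2-SVP in the gas phase that comes to 28.7 kcal/mol.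

What do other levels give on these geometries? On the geometries optimised at B3LYP-D3(BJ)/def2-SVP, the saddle point's and those of the minima on both sides, the barrier in electronic energy above the reactant at its lowest located minimum in the gas phase comes to 34.7 kcal/mol at B3LYP-D3(BJ)/def2-SVP, 34.0 kcal/mol at B3LYP/6-31G(d), 35.9 kcal/mol at M06-2X/6-31G(d) and 32.4 kcal/mol at ωB97M-V/def2-TZVP. Against the geometry's own level, going from B3LYP-D3(BJ)/def2-SVP to B3LYP/6-31G(d)//B3LYP-D3(BJ)/def2-SVP, in electronic energy in the gas phase, moves the barrier, counted from the reactant at its lowest located minimum, by 0.7 kcal/mol, which counts as about the same. The other hybrid on the small basis set is next: going from B3LYP-D3(BJ)/def2-SVP to M06-2X/6-31G(d)//B3LYP-D3(BJ)/def2-SVP, in electronic energy in the gas phase, raises the barrier, counted from the reactant at its lowest located minimum, by 1.2 kcal/mol.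

Last, the continuum models, one solvent at a time. Going from the gas phase to a conductor-like polarizable continuum model of toluene at B3LYP-D3(BJ)/def2-SVP, in electronic energy, raises the barrier, counted from the reactant at its lowest located minimum, by 1.5 kcal/mol, and going from the gas phase to the SMD (solvation model based on density) continuum model of toluene at B3LYP-D3(BJ)/def2-SVP, in electronic energy, raises the barrier, counted from the reactant at its lowest located minimum, by 2.6 kcal/mol. Then the second solvent: going from the gas phase to a conductor-like polarizable continuum model of acetonitrile at B3LYP-D3(BJ)/def2-SVP, in electronic energy, raises the barrier, counted from the reactant at its lowest located minimum, by 2.8 kcal/mol, and going from the gas phase to the SMD (solvation model based on density) continuum model of acetonitrile at B3LYP-D3(BJ)/def2-SVP, in electronic energy, raises the barrier, counted from the reactant at its lowest located minimum, by 3.9 kcal/mol.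

Where does the step lead? The step shows a 17.0 kcal/mol reaction energy in electronic energy between the minima at the two ends of the path at ωB97M-V/def2-TZVP//B3LYP-D3(BJ)/def2-SVP in the gas phase. The path also shows a 24.7 kcal/mol reaction energy in electronic energy between the minima at the two ends of the path at B3LYP-D3(BJ)/def2-SVP in the gas phase.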